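A: How high is the barrier in these two compounds?

B: Energies and geometries were taken from OrbMol v2, a neural network potential.

A: Start with the drawings, then.

B: `[cH:9]1cnc2[nH]cc[c:1]2[c:4]1-[c:2]1[c:3](nc(CCCO)[nH:7]1)-[c:8]1ccc(F)c[cH:6]1`, case A, is an imidazole joined through C2-C4 to the six-membered ring of a pyrrolopyridine. A hydroxypropyl chain sits on the carbon between the ring nitrogens, and a fluorophenyl ring sits on C3.

A: And the other one?

B: `C[S@@+]([O-])c1ccc(-c2[nH][c:14](-[c:13]3ccc(F)cc3)[c:10](-[c:15]3[cH:12]cnc4ccc[cH:11][c:16]43)[cH:17]2)cc1`, case B, is a pyrrole joined through C15-C10 to a quinoline. A fluorophenyl ring sits on C14, and a methylsulfinylphenyl group sits on the ring carbon between the pyrrole nitrogen and C17.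

A: Both axes join a five-membered ring to a six-membered ring. The five-membered ring is an imidazole in case A and a pyrrole in case B, while the partner fused to the six-membered ring is a pyrrole in case A and a benzene ring in case B.

B: In each the step is the passage of two linked aromatic rings through one plane.

A: Walk me through case A.

B: Of the four atoms beside the axis of case A, C3 bears an aryl ring, N7 bears a hydrogen, C1 belongs to a fused ring and C9 bears a hydrogen. At the transition state C3 of case A faces C9 and N7 faces C1. At the saddle point the angle between the two ring planes of case A comes to 4°; it is about 40° in the form it leaves and about 40° in the form it reaches. On the edge where C3 of case A faces C9, the closest contact at the transition state is C6···H9 at 2.49 Å. The group joined through C3-C8 of case A turns as well.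

A: Now the quinoline compound.

B: Next to the axis of case B, C14 bears an aryl ring, C17 bears a hydrogen, C16 belongs to a fused ring and C12 bears a hydrogen. In the flat form of case B C16 lines up with C17, and C12 with C14. The twist about C15-C10 of case B is about 55° in the form it leaves, 2° at the transition state and about 55° in the form it reaches. Where C16 of case B passes C17, the nearest approach is H11···H17 at 1.71 Å. C14-C13 of case B turns as well on the way.

A: Back to my question: what are the barriers?

B: Barriers count from the starting form, in gas-phase electronic energy. The computation finds a barrier of 4.4 kcal/mol for case A and a 10.6 kcal/mol barrier for case B. Each barrier comes from one starting conformer only. End minus start of case A comes to 0.0 kcal/mol, and the two count as level. End minus start of case B is 0.4 kcal/mol, too little to call one the lower. The barrier of case B is 6.2 kcal/mol higher than that of case A.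

A: What stands behind those energies?

B: The potential was built to copy ωB97M-V/def2-TZVPD.

A: How many routes over the top were followed?

B: Each molecule has a single computed saddle point here, and more may exist.

A: Does the gap belong to the axis alone?

B: These are different molecules, so a gap in barrier need not come from the axis alone.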